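The step as drawn is `COC(=O)C[N:6]1CCCC1.[CH3:5][F:3]>>COC(=O)C[N+:6]1([CH3:5])CCCC1.[F-:3]`. N6 is the ring nitrogen of a neutral amine, and it carries three carbons: two of the ring and a methylene group that leads on to a methyl ester. The ring of the amine has five atoms, four of them carbon. C5 is the carbon of a methyl group, with three hydrogens and F3 on it. On the right side N6 bears a fourth carbon and a positive formal charge, and F3 stands alone as an anion. N6-C5 forms and C5-F3 breaks.

As drawn, from left to right, this step is a Menshutkin reaction (an amine with an alkyl halide).

Between the two sides lies one saddle point. How high is it, counted from where, and with which method? And where does the path end?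

The height comes first, and it needs a convention: the level is ωB97M-V/def2-TZVP//B3LYP-D3(BJ)/ma-def2-SVP (with p functions on hydrogen) in a conductor-like polarizable continuum model of acetonitrile and the energies are given in electronic energy, unless something else is named; a barrier is counted from the separated molecules; the geometries were optimised in that medium too. The saddle point of this step carries a barrier in electronic energy above the separated molecules at ωB97M-V/def2-TZVP//B3LYP-D3(BJ)/ma-def2-SVP (with p functions on hydrogen) in a conductor-like polarizable continuum model of acetonitrile that comes to 22.8 kcal/mol.

Next, the starting point of the count. Two partners can be taken as separate molecules, or as the complex that they form at the reactant end of the path. The separate molecules have served as the zero so far. With the complex as the zero, the same saddle point carries a barrier in electronic energy above the complex of the two partners at ωB97M-V/def2-TZVP//B3LYP-D3(BJ)/ma-def2-SVP (with p functions on hydrogen) in a conductor-like polarizable continuum model of acetonitrile that comes to 24.0 kcal/mol.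

Now hold the structures fixed and change only the method: what does each one give? Keeping the structures of the saddle point and of the minima on both sides as B3LYP-D3(BJ)/ma-def2-SVP (with p functions on hydrogen) gave them, the barrier in electronic energy above the separated molecules in a conductor-like polarizable continuum model of acetonitrile is 16.2 kcal/mol at B3LYP-D3(BJ)/ma-def2-SVP (with p functions on hydrogen), 24.6 kcal/mol at M06-2X/def2-TZVP, 22.3 kcal/mol at PBE0-D3(BJ)/def2-TZVP and 22.8 kcal/mol at ωB97M-V/def2-TZVP.

That leaves the other end of the path, where the ring cation `COC(=O)C[N+]1(C)CCCC1` stands beside the fluoride anion `[F-]`. How does this end lie against the start?

The geometry's own level has a reaction energy in electronic energy between the minima at the two ends of the path at B3LYP-D3(BJ)/ma-def2-SVP (with p functions on hydrogen) in a conductor-like polarizable continuum model of acetonitrile that comes to -4.4 kcal/mol.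

The step also has a reaction energy in electronic energy between the minima at the two ends of the path at ωB97M-V/def2-TZVP//B3LYP-D3(BJ)/ma-def2-SVP (with p functions on hydrogen) in a conductor-like polarizable continuum model of acetonitrile that comes to 5.4 kcal/mol. The def2-TZVP basis has no diffuse functions, and so puts the fluoride ion too high in energy. B3LYP-D3(BJ)/ma-def2-SVP has them, and is the better guide here: it gives this step an electronic reaction energy of -4.4 kcal/mol between the two ends of the path, which is downhill, not uphill.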